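`FC(F)(F)[N+:8]([CH-:6][CH:5]=[CH2:2])=[CH2:3]`

C3-C2, N8-C3, C5-C2 and C6-C5 are the four bonds to watch in `FC(F)(F)[N+:8]([CH-:6][CH:5]=[CH2:2])=[CH2:3]>>FC(F)(F)[N:8]1[CH:6]=[CH:5][CH2:2][CH2:3]1`. The step drawn here, read from left to right, is a 1,5-electrocyclisation of a C-vinyl azomethine ylide. The reactant is an open chain of five heavy atoms, running C2, C5, C6, N8, C3, with a trifluoromethyl group as a side branch on N8. As drawn, it has a double bond at each end of that chain: C5-C2 at one end and N8-C3 at the other. Between them stand C6, which carries the formal minus charge and one hydrogen, and N8, which carries the formal plus charge. C2 and C3 are plain methylene ends with two hydrogens each, and C5 bears one hydrogen. The trifluoromethyl group is the only substituent in the molecule, and every other position holds hydrogen. The bond to be made is C3-C2, which joins the two methylene ends and closes the chain on itself. No bond breaks as drawn. Instead, N8-C3 drops to a single bond, C5-C2 drops to a single bond, and C6-C5 rises to a double bond. The trifluoromethyl group stays on N8 throughout. The product, `FC(F)(F)[N:8]1[CH:6]=[CH:5][CH2:2][CH2:3]1`, holds a five-membered ring of N8, C6, C5, C2 and C3 and carries no formal charges, and C2 and C3 are now methylene groups of that ring. Both barriers are electronic energies in the gas phase, counted from the reactant at its lowest located minimum, on geometries from B3LYP-D3(BJ)/def2-SVP. The barrier of this step: 6.3 kcal/mol at B3LYP-D3(BJ)/def2-SVP; 4.7 kcal/mol at ωB97M-V/def2-TZVP; the move, -1.6 kcal/mol. Its class, 93 steps computed alike, has a median of -1.6 kcal/mol for that change, with eight of ten from -1.9 kcal/mol to -0.6 kcal/mol: this step lies inside that span. The barrier at B3LYP-D3(BJ)/def2-SVP with the class's median added came within 1.0 kcal/mol of the barrier at ωB97M-V/def2-TZVP in eight of ten or more of these steps: allow for as much on a next step of the class. For this step too the sum came within the allowance: 4.7 kcal/mol, 0.0 kcal/mol from its barrier at ωB97M-V/def2-TZVP; without the median added the miss is 1.6 kcal/mol; this step is itself among the 93 steps counted.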